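`CCC[C@H:1]([C:4](C)=[O:8])[SiH:2](C)C>>CCC/[CH:1]=[C:4](/C)[O:8][SiH:2](C)C`

`C[C:4](=[O:8])[C@@H:1](c1ccncc1)[SiH:2](C)C>>C/[C:4]([O:8][SiH:2](C)C)=[CH:1]/c1ccncc1`

The pair shown is made of two reactions of a single class: each time, from left to right as drawn, a 1,3-shift of a silyl group from carbon to oxygen.

The single change between the two structures is the group on C1: the propyl member bears a straight propyl chain there, joined through its end carbon, and the 4-pyridyl member bears a 4-pyridyl ring, joined through the ring carbon opposite the nitrogen. On the left-hand side of each reaction stands a ketone with a dimethylsilyl group on its alpha carbon: C4 is the carbonyl carbon, O8 the carbonyl oxygen, and C1, bonded to C4, carries Si2 along with a hydrogen and the changed group. On the right-hand side stands a silyl enol ether, in which Si2 is bonded to O8 and C1 is an alkene carbon. In both reactions Si2-O8 forms and Si2-C1 breaks, C1-C4 rises to a double bond, and C4-O8 drops to a single bond. The changed group sits on C1 on both sides, an atom whose bonds change. On the left-hand side C1 links it directly to Si2 and C4, with O8 beyond C4. On the right-hand side C1 links it directly to C4, with O8 and then Si2 further off.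

Two reaction energies within 1.0 kcal/mol of each other are too close to call; otherwise the more negative one is named as the lower; the four reaction energies are electronic energies, computed at B3LYP-D3(BJ)/def2-SVP; reactants and products keep their gas-phase structures, and the solvent model is applied to these in a single-point calculation; for both members the reaction energy is taken between the reactant and the product, each at its lowest located minimum, right-hand side less left-hand side.

Taken in the gas phase, the reaction energy is -8.8 kcal/mol in the propyl member's case and -10.5 kcal/mol in the 4-pyridyl member's, so that the 4-pyridyl member lies 1.7 kcal/mol lower.

The propyl member's reaction energy in a conductor-like polarizable continuum model of acetonitrile amounts to -6.6 kcal/mol, the 4-pyridyl member's to -9.6 kcal/mol: the 4-pyridyl member is lower in reaction energy by 3.0 kcal/mol.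

The difference, the 4-pyridyl member's reaction energy less the propyl member's, is itself a reaction energy: that of a formal exchange, the 4-pyridyl member's reaction run forwards and the propyl member's run backwards.

The propyl member's reaction energy shifts by +2.2 kcal/mol between the gas phase and the conductor-like model of acetonitrile; the 4-pyridyl member's shifts by +0.9 kcal/mol; the difference was -1.7 kcal/mol and becomes -3.0 kcal/mol: a change of 1.3 kcal/mol.

The count for this class covers 196 pairs built from 185 reactions: one reaction energy shifts by 1.9 kcal/mol and a pair's difference by 0.4 kcal/mol (median sizes); in eight pairs out of ten the difference changes by 0.7 kcal/mol at most; of 145 pairs with a lower member in the gas phase, that member is still the lower in the conductor-like model of acetonitrile in 135, the other one in none, and the call is too close in 10; this pair was itself counted for the class.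

Given a further pair from this class, take the difference in the conductor-like model of acetonitrile to be its value in the gas phase: within 0.7 kcal/mol of that value eight times out of ten; of the 145 ranked pairs the ranking survives in 135; for a single reaction energy the median shift is 1.9 kcal/mol: at least twice a difference's 0.4 kcal/mol; what is measured is the change of medium, not the error of the continuum model.

For this pair the rule is off by 1.3 kcal/mol, a miss outside the 0.7 kcal/mol that covers eight pairs in ten; the ranking is the same both times: the 4-pyridyl member lies lower in the gas phase and in the conductor-like model of acetonitrile.

How often such an estimate holds was counted on some computed cases of the class; for further cases it may hold less often.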